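Which bonds change, and between which atoms, in the step `C[C@H:2]1[CH:5]=[C:7](c2ccco2)[CH2:6][S:1]1(=O)=O>>C/[CH:2]=[CH:5]/[C:7](c1ccco1)=[CH2:6].O=[S:1]=O`? The step drawn here, read from left to right, is a cheletropic loss of sulfur dioxide from a 3-sulfolene to a diene. Two bonds have to be broken, C2-S1 and C6-S1, and no pair of atoms that stand apart in the reactant has to be joined. C2-C5 rises to a double bond, C7-C6 rises to a double bond, and C5-C7 drops to a single bond. The reactant is a five-membered ring in which S1 is bonded to C2 and C6 and carries two doubly bonded oxygen atoms. C2 carries a methyl group and one hydrogen, and it is the one stereocentre drawn. C5 carries one hydrogen, C6 is a methylene carbon, and C7 carries a furyl group, attached through the furan carbon next to the furan oxygen. In the diene the carbon chain runs C2, C5, C7, C6, with C6 as its methylene end and the C2-C5 double bond drawn E. The second product holds S1 and its two oxygen atoms. The structures are the gas-phase ones throughout, and a solvent model is laid on them in single-point calculations; barriers are heights above the reactant at its lowest located minimum; one level serves throughout, B3LYP-D3(BJ)/def2-SVP, and the energies are electronic. This step has a barrier of 19.6 kcal/mol in the gas phase and one of 19.4 kcal/mol in a conductor-like polarizable continuum model of toluene; that makes a shift of -0.2 kcal/mol. Looking at all 494 counted steps of this class, the barrier shifts by a median of +0.7 kcal/mol, in eight of ten steps by +0.1 kcal/mol to +1.2 kcal/mol; this step is one of the counted; it lies below that span. If a further step of this class is in question, add 0.7 kcal/mol to its barrier in the gas phase to estimate the one in the conductor-like model of toluene, the margin being 0.6 kcal/mol (so far does the span reach from its median); the margin is as wide as the shift scatters in the class and says nothing of a model's accuracy; more than half of the median shift is margin here (0.6 kcal/mol of 0.7 kcal/mol): the direction carries to a further step, the size much less so. Taking this step as the case, 19.6 kcal/mol plus 0.7 kcal/mol is 20.3 kcal/mol; computed in the conductor-like model of toluene, the barrier is 19.4 kcal/mol; the two lie 0.9 kcal/mol apart, outside the margin; the barrier in the gas phase, left as it is, lies 0.2 kcal/mol from the value computed in the conductor-like model of toluene: nearer than the rule's estimate. This step's gas-phase barrier is better taken from ωB97M-V/def2-TZVP, which on the same geometries gives 33.3 kcal/mol.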